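`C[C:7](C)=[S+:8][O-:3].C[C:9]#[C:4]c1ccccc1Cl`

Student: Which bonds change when this sulfine meets this alkyne, and what does the drawing tell me about each partner?

Tutor: Start with the ring of five atoms in which the bonds change, C7, S8, O3, C9 and C4, and keep the drawn reaction in view: `C[C:7](C)=[S+:8][O-:3].C[C:9]#[C:4]c1ccccc1Cl>>C[C:7]1(C)[S:8][O:3][C:9](C)=[C:4]1c1ccccc1Cl`. The step drawn here, read from left to right, is a 1,3-dipolar cycloaddition of a sulfine (a thiocarbonyl oxide) to an alkyne. The left-hand partner, `C[C:7](C)=[S+:8][O-:3]`, is the sulfine: a chain of three atoms in which C7 is double-bonded to S8, and S8 is bonded to O3. Formal charges stand on two of these atoms, a positive charge on S8 and a negative charge on O3. C7 is the carbon end of the chain and carries two methyl groups; O3 is the oxygen end. The right-hand partner, `C[C:9]#[C:4]c1ccccc1Cl`, is an alkyne with its triple bond between C4 and C9. C9 bears a methyl group. C4 bears an ortho-chlorophenyl group, an aromatic ring with chlorine on the ring carbon next to the point of attachment. The product, `C[C:9]1=[C:4](c2ccccc2Cl)[C:7](C)(C)[S:8][O:3]1`, is one neutral molecule with a five-membered ring made of sulfur, oxygen and three carbons. Two bonds form: C7-C4 joins the carbon end of the sulfine to the aryl-bearing alkyne carbon, and O3-C9 joins the oxygen end to the methyl-bearing alkyne carbon. No bond of the two reactants is gone entirely. C7-S8 drops to a single bond. C4-C9, triple on the left, is a double bond in the product. The formal charges on S8 and O3 are absent from the product.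

The class is one in which two molecules become one; the geometries, the harmonic frequencies and the energies all come from one level, B3LYP-D3(BJ)/def2-SVP in the gas phase; each reaction energy is the difference between the separate, relaxed molecules of the two sides: what the product side has, less what the reactant side has. A correction of +4.1 kcal/mol leads from this step's reaction energy of -57.7 kcal/mol in electronic energy to -53.6 kcal/mol with zero-point energy. The correction is a change in zero-point energy, the energy that every vibration keeps even at absolute zero: one molecule made from two has more vibrations than the two had together. Across all classes, over 22,029 computed steps in which two molecules become one (none larger than 28 non-hydrogen atoms), the corrections centre on a median of +4.5 kcal/mol, with four in five between +3.4 kcal/mol and +5.6 kcal/mol; a step of an unknown class can go by this: add 4.5 kcal/mol to its electronic reaction energy, give or take 1.1 kcal/mol. That margin comes from the classes counted, most of them cycloadditions, and holds less often outside them. In this class by itself 679 steps are counted: a median correction of +4.3 kcal/mol, with four in five from +3.8 kcal/mol to +4.8 kcal/mol; this step's own correction lies inside that range. The finer rule puts the reaction energy with zero-point energy of a further step of the class at its electronic reaction energy plus 4.3 kcal/mol, margin 0.5 kcal/mol, as far as that range reaches from the median; both margins are on the correction between the two kinds of energy, neither on the level's own error. For this step the count of molecules alone leads to -53.2 kcal/mol, the calculation to -53.6 kcal/mol: a gap of 0.4 kcal/mol, inside the count's margin of 1.1 kcal/mol. The class's rule on this step: -57.7 kcal/mol plus 4.3 kcal/mol gives -53.4 kcal/mol, 0.2 kcal/mol from the computed -53.6 kcal/mol, inside the class's margin of 0.5 kcal/mol; of the two the class's rule lands nearer. The def2-SVP basis is too small for the bonds of oxidised sulfur. This step's electronic reaction energy is better taken from ωB97M-V/def2-TZVP, which on the same geometries gives -47.9 kcal/mol.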